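As drawn, `[CH:4]#[N+:9][CH2-:8].C[C:2]#[C:6]c1cccnc1>>C[C:2]1=[C:6](c2cccnc2)[CH2:8][N:9]=[CH:4]1` places one hydrogen on C4, two hydrogens on C8, a methyl group on C2 and a pyridine ring on C6. As drawn, from left to right, this step is a 1,3-dipolar cycloaddition of a nitrile ylide to an alkyne. The ylide is a chain of three heavy atoms: C4 is triply bonded to N9, which carries the formal positive charge, and N9 is singly bonded to C8, which carries the formal negative charge. The alkyne has its triple bond between C2 and C6, and the pyridine ring is attached through the carbon next but one to the ring nitrogen. Two bonds form: C4-C2 joins one end of the ylide to the methyl-bearing alkyne carbon, and C8-C6 joins the other end to the pyridine-bearing alkyne carbon. C2-C6 drops to a double bond. The product is a neutral five-membered ring with one ring nitrogen. In that ring, C8 is a methylene group bonded to N9 and C6, and C4 bears one hydrogen and is doubly bonded to N9. The geometries come from B3LYP-D3(BJ)/def2-SVP; the barriers, electronic energies in the gas phase, count from the separated molecules. 7.7 kcal/mol at B3LYP-D3(BJ)/def2-SVP, 10.5 kcal/mol at ωB97M-V/def2-TZVP: this step's barrier moves by +2.8 kcal/mol between the two. In its class, 143 steps computed alike, the same change comes to +2.8 kcal/mol in the median and to between +2.2 kcal/mol and +3.5 kcal/mol in eight of ten: this step lies inside that span. What carries over to a next step computed alike is the barrier at B3LYP-D3(BJ)/def2-SVP plus the class's median, with an allowance of 0.7 kcal/mol, as an estimate of the barrier at ωB97M-V/def2-TZVP: it held in eight of ten or more of these steps. This step's own barriers, 7.7 kcal/mol at B3LYP-D3(BJ)/def2-SVP and 10.5 kcal/mol at ωB97M-V/def2-TZVP, differ by 2.8 kcal/mol; once the median is added the distance is 0.0 kcal/mol (the sum: 10.5 kcal/mol): within the allowance. This step belongs to the 143 steps counted.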